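`c1ccc([C:3]([CH:2]=[C:9]=[O:7])=[O:8])cc1.C[C:1]#[CH:5]`

The bonds O8-C1 and C9-C5 have to be made in `c1ccc([C:3]([CH:2]=[C:9]=[O:7])=[O:8])cc1.C[C:1]#[CH:5]>>C[c:1]1[o:8][c:3](-c2ccccc2)[cH:2][c:9](=[O:7])[cH:5]1`, and no bond has to be broken outright. As drawn, from left to right, this step is a [4+2] cycloaddition of an alpha-oxoketene with an alkyne to a 4H-pyran-4-one.

What are the two molecules? The alpha-oxoketene `c1ccc([C:3]([CH:2]=[C:9]=[O:7])=[O:8])cc1` carries a phenyl ring on C3. C3 is a carbonyl carbon with O8 as its oxygen, and its other neighbour in the chain is C2, which bears one hydrogen. C2 is double-bonded to C9, and C9 is double-bonded to O7, so the chain ends in the ketene unit. The alkyne `C[C:1]#[CH:5]` is propyne: C1 bears the methyl group, C5 bears a hydrogen, and a triple bond joins them.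

Which atom meets which? O8, the oxygen of the carbonyl group on the phenyl ring, bonds to C1, the alkyne carbon with the methyl group. C9, the ketene carbon between C2 and O7, bonds to C5, the alkyne carbon with the hydrogen. The chain O8, C3, C2, C9 supplies four atoms of the new ring, and the alkyne supplies two.

What becomes of the bonds already present? O8-C3 drops to a single bond. C3-C2 rises to a double bond. C2-C9 drops to a single bond. C1-C5, a triple bond in the alkyne, becomes a double bond. No hydrogen changes its carbon.

What is new in the product? `C[c:1]1[cH:5][c:9](=[O:7])[cH:2][c:3](-c2ccccc2)[o:8]1` holds a ring of six atoms, closed by O8-C1 and C9-C5, with O8 as its ring oxygen and C9 as its carbonyl carbon, bearing O7.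

B3LYP-D3(BJ)/def2-SVP for energies, geometries and harmonic frequencies alike, ideal gases at 298.15 K and 1 atm each; in this class two molecules meet at the saddle point, and barriers count from the separated molecules. The Gibbs free energy of activation is the electronic barrier plus the changes in zero-point energy and thermal enthalpy, plus the entropy term, which is minus the temperature times the change in entropy. 12.3 kcal/mol in electronic energy, 24.8 kcal/mol in free energy: a correction of +12.5 kcal/mol. The entropy term alone comes to +12.2 kcal/mol: at the saddle point two molecules move as one unit, and free motion has turned into vibration. 239 reactions of the class are counted: their median correction is +12.7 kcal/mol, and four of five run from +11.4 kcal/mol to +13.9 kcal/mol; here it lies inside that range. A margin of 1.3 kcal/mol around the electronic barrier plus 12.7 kcal/mol took in at least four in five of these reactions: keep it for a further reaction. Here: 25.0 kcal/mol by the sum, 24.8 kcal/mol by the calculation: 0.2 kcal/mol apart, inside the margin. This step's electronic barrier is better taken from ωB97M-V/def2-TZVP, which on the same geometries gives 20.0 kcal/mol.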